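`CO[c:1]1[cH:8][cH:9]c(=O)o[cH:7]1.c1csc([C:5]#[CH:2])c1>>CO[C:1]1=[CH:8][C@H:9]2C(=O)O[C@@H:7]1[CH:2]=[C:5]2c1cccs1`

`O=c1o[cH:7][c:1](C(F)(F)F)[cH:8][cH:9]1.c1csc([C:5]#[CH:2])c1>>O=C1O[C@H:7]2[C:1](C(F)(F)F)=[CH:8][C@@H:9]1[C:5](c1cccs1)=[CH:2]2`

The pair shown is made of two reactions of a single class: each time, from left to right as drawn, a Diels-Alder reaction of a 2-pyrone with an alkyne.

The methoxy member and the trifluoromethyl member share their alkyne, with a thienyl group on C5 and a hydrogen on C2. Each alkyne stands beside a pyrone, a six-membered ring of five carbons and one oxygen that carries a carbonyl group. In the pyrone, C7 is bonded to the ring oxygen, C9 is bonded to the carbonyl carbon, and the ring runs C7, C1, C8, C9 between them. The right-hand side of each reaction is a bicyclic lactone. It has two bonds that the left-hand side lacks, C9-C5 and C7-C2, and no connection between two atoms is gone. C5-C2, a triple bond on the left-hand side, is a double bond on the right-hand side. C9-C8 and C1-C7 drop to single bonds, and C8-C1 rises to a double bond. The one group that is changed stands on C1: a methoxy group in the methoxy member and a trifluoromethyl group in the trifluoromethyl member. On both sides of each reaction, the group is on an atom whose bonds to C7 and C8 change. C1 is in neither new bond and is next to C7, an end of the new bond C7-C2. C8 stands between C1 and C9.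

Reactants and products keep the structures optimised at B3LYP-D3(BJ)/def2-SVP, where their harmonic frequencies are computed as well; neither the level nor the medium changes: each number is a reaction energy at B3LYP-D3(BJ)/def2-SVP in the gas phase; reaction energies are ranked with their signs, the more negative being the lower, and not ranked at 1.0 kcal/mol or less apart; right-hand side less left-hand side, taken between the separate, relaxed molecules of the two sides: that is either member's reaction energy; zero-point correction means adding, for each molecule, the energy that its harmonic vibrations keep at absolute zero. The methoxy member has a reaction energy of -43.8 kcal/mol in electronic energy, the trifluoromethyl member one of -39.0 kcal/mol: a difference of 4.8 kcal/mol, and the methoxy member lies lower. For the reaction energy in the zero-point-corrected energy the calculation returns -39.4 kcal/mol for the methoxy member and -34.8 kcal/mol for the trifluoromethyl member: a difference of 4.6 kcal/mol, and the methoxy member lies lower. The difference, the trifluoromethyl member's reaction energy less the methoxy member's, is itself a reaction energy: that of a formal exchange, the trifluoromethyl member's reaction run forwards and the methoxy member's run backwards. On going from electronic energy to the zero-point-corrected energy the reaction energy of the methoxy member shifts by +4.4 kcal/mol, the one of the trifluoromethyl member by +4.2 kcal/mol; the difference was +4.8 kcal/mol and becomes +4.6 kcal/mol: a change of 0.2 kcal/mol. For this class the count runs over 550 pairs, which draw on 320 reactions: a pair's difference changes by a median of 0.2 kcal/mol, against 4.2 kcal/mol for a reaction energy alone, both as sizes; in eight pairs out of ten the change is 0.6 kcal/mol or less; 430 pairs can be ranked in electronic energy, and in the zero-point-corrected energy the ranking is unchanged in 407, reversed in none and lost, as too close, in 23; this pair was itself counted for the class. Given a further pair from this class, the difference in electronic energy is kept as the estimate in the zero-point-corrected energy, with 0.6 kcal/mol either way covering eight cases out of ten; the ranking is kept in 407 of 430 ranked pairs; for a single reaction energy the median shift is 4.2 kcal/mol: at least twice a difference's 0.2 kcal/mol; what is measured is the change of the kind of energy, not the error of the harmonic treatment. Carried over unchanged, this pair's difference would be off by 0.2 kcal/mol, within the 0.6 kcal/mol allowed; the ranking is the same both times: the methoxy member lies lower in electronic energy and in the zero-point-corrected energy.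

How often such an estimate holds was counted on some computed cases of the class; for further cases it may hold less often.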